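Which bonds change when this nitrone adds to this imine, and what does the computed barrier of the step say for a further step of its class? In `C=C/[CH:1]=[N+:6](/C)[O-:7].COC[N:9]=[CH2:3]>>C=C[C@@H:1]1[N:6](C)[O:7][N:9](COC)[CH2:3]1`, a vinyl group sits on C1, a methyl group on N6 and a methoxymethyl group on N9, while C3 is a methylene end. As drawn, from left to right, this step is a 1,3-dipolar cycloaddition of a nitrone to an imine. This way round is one of two ways in which these two partners could add; calculation alone does not settle which way such partners take in an experiment. In the nitrone, C1 is doubly bonded to N6, which carries a formal positive charge, and N6 is singly bonded to O7, which carries a formal negative charge. In the imine, C3 is doubly bonded to N9. The new bond C1-C3 links the carbon of the nitrone to the carbon of the imine. The new bond O7-N9 links the oxygen of the nitrone to the nitrogen of the imine. C1-N6 drops to a single bond, and C3-N9 drops to a single bond. The product carries no formal charge and holds a five-membered ring made up of C1, N6, O7, N9 and C3. C1 keeps one hydrogen in that ring and is drawn as a stereocentre. A solvent model enters by single points alone, on the geometries optimised in the gas phase; every barrier is taken from the separated molecules; all barriers rest on electronic energies from B3LYP-D3(BJ)/def2-SVP. This step's numbers are for its endo transition state. From a conductor-like polarizable continuum model of acetonitrile to the SMD (solvation model based on density) continuum model of acetonitrile this step's barrier goes from 22.9 kcal/mol to 21.9 kcal/mol, a shift of -1.0 kcal/mol with the change of model. Taking the 65 counted steps of the class together, a median shift of -1.1 kcal/mol is found, and a span of -1.7 kcal/mol to -0.6 kcal/mol for eight of ten; this step, itself counted, lies within that span. If a further step of this class is in question, the barrier in the conductor-like model of acetonitrile less 1.1 kcal/mol serves as the estimate of the one in the SMD model of acetonitrile; the margin on that is 0.6 kcal/mol (so far does the span reach from its median); the margin is on the shift alone, not on how true either model is; the margin of this class is larger than half of its median shift (0.6 kcal/mol against 1.1 kcal/mol): in eight of ten counted steps the barrier shifts the same way, by -1.7 kcal/mol at one end and -0.6 kcal/mol at the other. With this step's own numbers the rule reads 22.9 kcal/mol less 1.1 kcal/mol, or 21.8 kcal/mol; in the SMD model of acetonitrile the calculation finds 21.9 kcal/mol, and that leaves 0.1 kcal/mol, inside the margin; the barrier in the conductor-like model of acetonitrile, left as it is, lies 1.0 kcal/mol from the value computed in the SMD model of acetonitrile.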